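A forecaster was shown the structures of this step, the bonds that change, the level and the medium, and it saw no number of the calculation. The reaction as drawn is `CC(C)[C:6]1=[C:2](Cl)[CH2:9][O:1][C:3](=O)[CH2:8]1>>CC(C)[C:6]([C:2](Cl)=[CH2:9])=[CH2:8].O=[C:3]=[O:1]`. As drawn, from left to right, this step is a retro-hetero-Diels-Alder loss of carbon dioxide from a 3,6-dihydro-2-pyranone to a diene. The reactant holds a six-membered ring. Its atoms run C6, C2, C9, O1, C3 and C8 and back to C6, with a double bond between C6 and C2. C6 carries the isopropyl group, C2 carries the chlorine, and C3 carries the carbonyl oxygen. Two bonds break, C8-C3 and C9-O1. C8-C6 and C2-C9 each rise to a double bond, O1-C3 rises to a double bond, and C6-C2 drops to a single bond. The atoms O1 and C3 leave with the carbonyl oxygen as carbon dioxide, and the remaining four ring carbons stay behind as the diene.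

The forecaster reasoned that the barrier would come from the cost of breaking two ring bonds against one gained pi system. It argued that the two breaking bonds would be unequal. The forecaster judged that C9-O1 would be the weaker of the two. It reasoned that partial heterolysis would place negative charge on O1 and positive character on C9. The forecaster mistakenly thought that lone-pair donation through the chlorine-bearing carbon C2 would help C9 tolerate that positive character, but C2 is the middle carbon of the allyl unit, and resonance shares such a charge with C6, not with the chlorine. It assumed that C8-C3 would have no comparable way to stabilise charge separation. The forecaster expected C9-O1 to be stretched noticeably more than C8-C3 at the transition state. The forecaster expected the product side to lie only mildly uphill, and it concluded that the transition state should be central.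

The energies come next. What follows is electronic energy at ωB97M-V/def2-TZVP on geometries from B3LYP-D3(BJ)/def2-SVP in the gas phase wherever nothing else is named, with each barrier counted from the reactant at its lowest located minimum. The overall step carries a reaction energy of 3.4 kcal/mol in electronic energy between the separate, relaxed molecules of the two sides at ωB97M-V/def2-TZVP//B3LYP-D3(BJ)/def2-SVP in the gas phase. For the saddle point the calculation gives a barrier of 45.7 kcal/mol in electronic energy above the reactant at its lowest located minimum at ωB97M-V/def2-TZVP//B3LYP-D3(BJ)/def2-SVP in the gas phase. The blind forecast of 38.0 kcal/mol for the barrier in electronic energy above the reactant at its lowest located minimum at ωB97M-V/def2-TZVP//B3LYP-D3(BJ)/def2-SVP in the gas phase was 7.7 kcal/mol too low.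

The geometry of that saddle point comes next, and the optimised structure has a single imaginary frequency of 510i cm-1. The path carries the carbon-carbon bond from a C8-C3 distance of 1.52 Å at the reactant end of the path to a C8-C3 distance of 1.75 Å at the transition state. The forecast of 2.05 Å for C8-C3 was 0.30 Å too long. Along the same path the carbon-oxygen bond goes from a C9-O1 distance of 1.42 Å at the reactant end of the path to a C9-O1 distance of 2.20 Å at the transition state. The forecast of 2.20 Å for C9-O1 was exactly right, which counts as a hit.

Bond orders describe the electronic side of the same structure. The bond orders are of Wiberg's kind, in the IAO basis and the charges are IAO charges, at B3LYP-D3(BJ)/def2-SVP. The bond order of C8-C3 at the transition state, 0.63, is larger than that of C9-O1, 0.28. The other ring bonds that change show a bond order of 1.26 for C8-C6 at the transition state, a bond order of 1.50 for C2-C9 and a bond order of 1.51 for O1-C3. Next comes a bond order of 1.33 for C6-C2. The motion of the saddle point divides as follows: of the stretching of the two breaking bonds in the imaginary mode, C8-C3 makes up 56%.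

There remains the shape of the whole event. C8-C3 has covered 34% of the way to its product bond order at the transition state, and C9-O1 has covered 71% of the way to its product bond order. The two breaking bonds have made 53% of their change in bond order on average. Along the path the bonds change in one stage, and along the path C9-O1 changes before C8-C3. The blind forecast that the transition state would be central holds: this is a central transition state.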